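The reactant `C=C([C:1](N)=[O:3])[CH:6](O)[OH:4]` carries two groups on the inner carbon of a terminal alkene. One is a primary amide, whose carbonyl carbon is C1 and whose carbonyl oxygen is O3. The other is a carbon bearing two hydroxyl groups, C6, which also holds the hydrogen H6; one of its hydroxyl oxygens is O4, with the hydrogen H4. In the product `C=C([C:6](=[O:4])O)[CH:1](N)[OH:3]` the roles are exchanged: C6 has become the carbon of a carboxylic acid, and C1 bears an amino group, a hydroxyl group and the former H6. Four bonds to hydrogen are involved. C6-H6 breaks and C1-H6 forms, which moves a hydrogen from carbon to carbon. O4-H4 breaks and O3-H4 forms, which moves a hydrogen from oxygen to oxygen. Alongside, C6-O4 rises to a double bond and C1-O3 drops to a single bond. The labelled equation is `C=C([C:1](N)=[O:3])[CH:6](O)[OH:4]>>C=C([CH:1](N)[OH:3])[C:6](O)=[O:4]`, and the reacting atoms form a ring of six atoms at the transition state.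

From the structures alone, the forecaster reasoned that the carbon-to-carbon transfer would be the costly part. It thought that H6 would have to cross a tight angle over the central alkene carbon, and that the amide carbon would accept a hydride poorly since the nitrogen lone pair delocalises into it. The forecaster judged that the hydroxyl groups on C6 should help the departure of H6, and that the arrival of H4 should steady the charge growing on O3. A high barrier was therefore expected. For the oxygen-to-oxygen transfer the forecaster argued that breaking and forming should go hand in hand, so that neither would lead. The forecaster pictured the hydride and heavy-atom reorganisation as a slow opening part, with the proton expected to cross afterwards, so that one saddle point would separate two stages. The saddle point itself was expected near the middle of the path.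

Two conventions come before the numbers: barriers are counted from the minimum at the reactant end of the path; unless something else is named they are given in electronic energy, in the gas phase, at B3LYP-D3(BJ)/def2-SVP, and the bond orders are of Wiberg's kind, in the IAO basis. The place to look near the reactant end is the gap between H4 and O3, and the distance from H6 to C1: at 4% of the stretch of the path in which the bonds change the electronic energy at B3LYP-D3(BJ)/def2-SVP in the gas phase is 13.1 kcal/mol above the minimum at the reactant end of the path, with C1-H6 at 2.32 Å (bond order 0.00), O3-H4 at 1.54 Å (0.16), C6-H6 at 1.13 Å (0.87), O4-H4 at 1.00 Å (0.71). The next question is where the top of the path lies, and the transition state comes at 50% of the stretch of the path in which the bonds change. The climb to that point comes out as a barrier of 56.8 kcal/mol in electronic energy above the minimum at the reactant end of the path at B3LYP-D3(BJ)/def2-SVP in the gas phase. A single-point energy on the same geometry yields a barrier of 63.5 kcal/mol in electronic energy above the minimum at the reactant end of the path at ωB97M-V/def2-TZVP//B3LYP-D3(BJ)/def2-SVP in the gas phase. On the height, the blind forecast of 45.0 kcal/mol for the barrier in electronic energy above the minimum at the reactant end of the path at B3LYP-D3(BJ)/def2-SVP in the gas phase lies 11.8 kcal/mol under the calculated value.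

Beyond the top, the bonds worth watching are the two that hold H6: at 74% of the stretch of the path in which the bonds change the electronic energy at B3LYP-D3(BJ)/def2-SVP in the gas phase is 43.1 kcal/mol above the minimum at the reactant end of the path, with C1-H6 at 1.49 Å (bond order 0.60), O3-H4 at 0.99 Å (0.71), C6-H6 at 2.03 Å (0.05), O4-H4 at 1.57 Å (0.15). As for the sequence of the two hydrogens, along the path O3-H4 changes before C1-H6. The forecast that the proton would cross after the hydride therefore does not hold. The carbon pair has its own sequence, in that along the path C6-H6 changes before C1-H6. The blind forecast that the two bonds would change together along the path holds: along the path O4-H4 and O3-H4 change together. Regarding the number of stages, the forecast that the path would run in two stages does not hold: the path has a single stage. For the character of the saddle point: the forecast that the transition state would be central does not hold: judged by how far the bond changes have come, the transition state is late.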